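The forecaster could see the drawn structures, the bonds that change, the level, the medium and the question asked. It could see no number of the calculation. So I start where it started, with the step as drawn: `C[c:5]1[n:10][n:9][cH:3][n:6][n:1]1.CN(C)/[CH:2]=[CH:4]/C=O>>CN(C)[C@@H:2]1[C@:5]2(C)[N:10]=[N:9][C@@H:3]([N:6]=[N:1]2)[C@H:4]1C=O`.

As drawn, from left to right, this step is a Diels-Alder reaction of an azine with an alkene.

Partner A is `C[c:5]1[n:10][n:9][cH:3][n:6][n:1]1`, which bears N1, C3, C5, N6, N9 and N10, and partner B is `CN(C)/[CH:2]=[CH:4]/C=O`, which bears C2 and C4.

Reading the drawing first: partner A is a six-membered ring of four nitrogens and two carbons. C5 bears the methyl group and C3 bears a hydrogen. In partner B a double bond joins C2 and C4, with the dimethylamino group on C2 and the formyl group on C4. Two bonds form, C5-C2 and C3-C4, and they tie the two ring carbons to the two alkene carbons. C2-C4 drops to a single bond. N1-N6 and N10-N9 each rise to a double bond.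

Now the forecaster's line of thought. The forecaster reasoned that the four ring nitrogens pulled density out of C3 and C5. It reasoned that the ring would therefore want an electron-rich partner. The forecaster thought that the dimethylamino group pushed density toward C4 and that the formyl group drew it back. The forecaster concluded that C4 was the nucleophilic end of the alkene and C2 the electrophilic end. The forecaster judged the hydrogen-bearing C3 to be more electrophilic than the methyl-bearing C5. C3-C4 would then pair the most nucleophilic carbon with the most electrophilic one. That bond should be well advanced at the saddle point, and C5-C2 should trail it by a wide margin. The dimethylamino nitrogen was expected to tolerate positive character building up on C2. For the height of the barrier, the forecaster reasoned that conjugation with the formyl group would weaken the donor as a nucleophile. The forecaster expected the eagerness of the ring to work against that, and it guessed a barrier from that balance. The forecaster inferred an early transition state from the unfinished C5-C2 bond and a geometry still open.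

Now the calculation. The path runs in one stage. How do the frontier orbitals of the two partners line up? The gap from the HOMO of partner A to the LUMO of partner B at B3LYP-D3(BJ)/def2-SVP, 5.8 eV, is larger than the gap from the HOMO of partner B to the LUMO of partner A at B3LYP-D3(BJ)/def2-SVP, 2.9 eV.

On to the geometry of the saddle point, starting with the bond to the hydrogen-bearing carbon. The optimised structure has C3-C4 measuring 1.82 Å at the transition state, on the way to C3-C4 measuring 1.55 Å at the product end of the path. The blind forecast of 2.05 Å for C3-C4 at the transition state came out 0.23 Å too long.

The other new bond comes in with C5-C2 measuring 2.48 Å, against C5-C2 measuring 1.61 Å at the product end of the path. The blind forecast of 2.80 Å for C5-C2 at the transition state came out 0.32 Å too long.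

Next, the electrons. The bond orders are of Wiberg's kind, in the IAO basis and the charges are IAO charges, at B3LYP-D3(BJ)/def2-SVP. The saddle point carries C3-C4 with a bond order of 0.60 at the transition state and C5-C2 with a bond order of 0.18. In the ring the calculation has N1-N6 with a bond order of 1.60 and N10-N9 with a bond order of 1.57. The old alkene link comes with C2-C4 with a bond order of 1.22. Written as progress, C3-C4 has covered 65% of the way to its product bond order, while C5-C2 has covered 21% of the way to its product bond order. The two forming bonds have made 43% of their change in bond order on average, and the structure has a synchronicity of 0.49 at the transition state. Charge moves between the molecules as well: partner B has given up 0.35 e of charge at the transition state, and partner A has taken up 0.35 e of charge at the transition state. As for the place of the saddle point on the path, the blind forecast that the transition state would be early does not hold: the transition state is central.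

That leaves the height of the climb. Unless something else is named, an energy here is a free energy (harmonic, 1 M) at ωB97M-V/def2-TZVP on geometries from B3LYP-D3(BJ)/def2-SVP in the gas phase, and a barrier is counted from the complex of the two partners. For the whole step the calculation returns a reaction energy in free energy (harmonic, 1 M) between the minima at the two ends of the path at ωB97M-V/def2-TZVP//B3LYP-D3(BJ)/def2-SVP in the gas phase that comes to 7.9 kcal/mol. As the calculation has it, keeping the structures of the saddle point and of the minima on both sides as B3LYP-D3(BJ)/def2-SVP gave them, the barrier in free energy (harmonic, 1 M) above the complex of the two partners in the gas phase is 28.1 kcal/mol at B3LYP-D3(BJ)/def2-SVP, 30.7 kcal/mol at B3LYP/6-31G(d), 28.3 kcal/mol at M06-2X/6-31G(d), 30.7 kcal/mol at M06-2X/def2-TZVP and 30.8 kcal/mol at ωB97M-V/def2-TZVP. The blind forecast of 17.0 kcal/mol for the barrier in free energy (harmonic, 1 M) above the complex of the two partners at ωB97M-V/def2-TZVP//B3LYP-D3(BJ)/def2-SVP in the gas phase came out 13.8 kcal/mol too low.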